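What can be read from `COC(=O)[C:6]#[N+:3][N-:5]C.Fc1ccc([C:8]#[CH:9])cc1>>COC(=O)[c:6]1[n:3][n:5](C)[cH:9][c:8]1-c1ccc(F)cc1` before anything is computed? The forecaster's first thought was that the ester group on C6 would make C6 the electrophilic end of the chain and that N5 with its methyl group would be the nucleophilic end. The step drawn here, read from left to right, is a 1,3-dipolar cycloaddition of a nitrile imine to an alkyne. Partner A is `C[N-:5][N+:3]#[C:6]C(=O)OC`, which bears N3, N5 and C6, and partner B is `[CH:9]#[C:8]c1ccc(F)cc1`, which bears C8 and C9.

The drawing settles some things. N3 stands between C6 and N5, C8 bears the fluorophenyl ring, and C9 bears the terminal hydrogen. Two bonds have to form, C6-C8 and N5-C9. The product `COC(=O)c1nn(C)cc1-c1ccc(F)cc1` holds a five-membered ring.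

The rest has to be reasoned. The forecaster reasoned that the fluorophenyl ring would polarise the alkyne of partner B. It reasoned that C9 would carry the nucleophilic character and that C8 would be the electrophilic carbon. The pairing drawn joins C6 to C8 and N5 to C9. The forecaster judged that pairing to be the less matched one. It expected this path to be somewhat harder than the other orientation. Even so the forecaster thought that additions of this sort should be easy in electronic terms. The forecaster reasoned that the free-energy barrier should come mainly from the loss of freedom in bringing two molecules together. For the geometry, the forecaster reasoned that C6-C8 should be the further developed bond because the carbon end of partner A should be the better acceptor. It expected the aryl group on C8 to keep that bond somewhat longer than in a case without it. The forecaster expected N5-C9 to trail and to stay the longer of the two. The forecaster concluded that the large release of energy on closing the ring should place the transition state early.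

All of that comes from drawings. What has to be known to test it? Three things: the height of the climb, the lengths of the two new bonds at the saddle point, and where on the path that saddle point stands.

Does the path hold anything between its two ends? The path has a single stage.

Before any height can be trusted, its terms must be fixed: here the level is ωB97M-V/def2-TZVP//B3LYP-D3(BJ)/def2-SVP in the gas phase, energies are told in free energy (harmonic, 1 atm) and a barrier is measured from the separated molecules, save where something else is named. What does it cost to bring each partner into the shape it has at the saddle point? The calculation assigns 12.0 kcal/mol of electronic energy to distort partner A into its transition-state shape at B3LYP-D3(BJ)/def2-SVP in the gas phase. For the other molecule it assigns 6.0 kcal/mol of electronic energy to distort partner B into its transition-state shape at B3LYP-D3(BJ)/def2-SVP in the gas phase. What comes back from the contact between the two? The answer is an electronic interaction energy of -13.9 kcal/mol between the two distorted partners at the transition state at B3LYP-D3(BJ)/def2-SVP in the gas phase. Does this balance close? The 12.0 kcal/mol of electronic energy to distort partner A, the 6.0 kcal/mol of electronic energy to distort partner B and the electronic interaction energy of -13.9 kcal/mol between them add up to the barrier of 4.1 kcal/mol in electronic energy above the separated molecules at B3LYP-D3(BJ)/def2-SVP in the gas phase.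

What height does the step present in free energy? The computed value is a 21.2 kcal/mol barrier in free energy (harmonic, 1 atm) above the separated molecules at ωB97M-V/def2-TZVP//B3LYP-D3(BJ)/def2-SVP in the gas phase. The blind forecast of 24.0 kcal/mol for the barrier in free energy (harmonic, 1 atm) above the separated molecules at ωB97M-V/def2-TZVP//B3LYP-D3(BJ)/def2-SVP in the gas phase proved 2.8 kcal/mol too high. And what lies between the two sides of the equation? The step as drawn carries a -93.8 kcal/mol reaction energy in free energy (harmonic, 1 atm) between the separate, relaxed molecules of the two sides at ωB97M-V/def2-TZVP//B3LYP-D3(BJ)/def2-SVP in the gas phase.

One look at the orbitals comes next. Which frontier pairing offers the narrower gap? The gap from the HOMO of partner A to the LUMO of partner B at B3LYP-D3(BJ)/def2-SVP, 5.4 eV, and the gap from the HOMO of partner B to the LUMO of partner A at B3LYP-D3(BJ)/def2-SVP, 5.3 eV, are about the same.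

Now the geometry of the saddle point, a structure with a single imaginary frequency of 365i cm-1. What separates the two carbon atoms there? The optimised structure has a C6-C8 distance of 2.34 Å at the transition state; the forecast of 2.25 Å for C6-C8 proved 0.09 Å too short, which counts as a hit. And the nitrogen and carbon of the other new bond? Here the structure has an N5-C9 distance of 2.34 Å. For this length, the forecast of 2.42 Å for N5-C9 proved 0.08 Å too long, which counts as a hit. The finished ring has a C6-C8 distance of 1.43 Å at the product end of the path and an N5-C9 distance of 1.36 Å.

Lengths need a companion, and for the progress of the bonds a measure has to be fixed: by bond order is meant the Wiberg bond order in the IAO basis, by charge the IAO charge, at B3LYP-D3(BJ)/def2-SVP. The saddle point shows C6-C8 with a bond order of 0.21 at the transition state and N5-C9 with a bond order of 0.22. Inside the two partners it has C6-N3 with a bond order of 2.02 and C8-C9 with a bond order of 2.58. The two forming bonds have made 17% of their change in bond order on average, and at the transition state, N5-C9 and C6-C8 are about equally far along.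

Where on the path, in the end, does this structure stand? The blind forecast that the transition state would be early holds: the saddle point is early.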